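`C[BH-:3](C)[N+:2](C1CC1)=[CH2:9]`

Two methyl groups sit on boron B3 and a cyclopropyl ring sits on nitrogen N2 in the step as drawn: `C[BH-:3](C)[N+:2](C1CC1)=[CH2:9]>>C[B:3](C)[N:2](C1CC1)[CH3:9]`. The step drawn here, read from left to right, is a hydride shift from boron to carbon in the Lewis adduct of a borane and an imine. The step starts from the Lewis adduct of the borane and the imine, and the B-N bond stays; the saddle point and the path are computed here for that adduct alone, in the gas phase.

On the left stands `C[BH-:3](C)[N+:2](C1CC1)=[CH2:9]`, a single molecule with a formal positive charge on N2 and a formal negative charge on B3. N2 carries the methylene end C9 through a double bond, and B3 carries the hydrogen H3. On the right stands `C[B:3](C)[N:2](C1CC1)[CH3:9]`, also a single molecule, and neutral: the formal charges are gone from both N2 and B3. The new bond is H3-C9, between the hydrogen from boron and the methylene carbon. The bond lost is B3-H3. C9-N2 drops to a single bond. C9, a methylene end on the left, is a methyl group on N2 on the right. B3 holds four bonds on the left and three on the right.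

Throughout this class one molecule becomes another; a single level serves throughout, B3LYP-D3(BJ)/def2-SVP in the gas phase, for geometries and harmonic frequencies too; a reaction energy here is the product side's energy less the reactant side's, taken between the reactant and the product, each at its lowest located minimum. The electronic reaction energy of this step, -36.4 kcal/mol, becomes -35.1 kcal/mol with zero-point energy: the correction amounts to +1.3 kcal/mol. Every vibration keeps some energy even at absolute zero, its zero-point energy; no molecule is gained or lost here, so the correction reflects stiffer or softer vibrations, not more or fewer of them. Over 14,077 computed steps of every class in which one molecule becomes another (up to 26 non-hydrogen atoms), around a median of 0.0 kcal/mol, four in five of the corrections lie from -0.9 kcal/mol to +1.8 kcal/mol; without a class to go by, the estimate is the electronic reaction energy itself, give or take 1.8 kcal/mol. Narrowed to this class (90 counted steps) the median correction is +1.8 kcal/mol and four in five fall between +1.1 kcal/mol and +2.8 kcal/mol; this step's own correction lies inside that range. Knowing the class sharpens the estimate: add 1.8 kcal/mol to the electronic reaction energy of a further step to reach the one with zero-point energy, margin 1.0 kcal/mol (how far that range reaches from its median); the two margins come from how far the corrections scatter; the error of the level itself is in neither. Worked on this step, the rule by the count of molecules keeps -36.4 kcal/mol; computed: -35.1 kcal/mol; 1.3 kcal/mol apart, inside the count's margin of 1.8 kcal/mol. Worked with the class's median, -36.4 kcal/mol plus 1.8 kcal/mol comes to -34.6 kcal/mol, 0.5 kcal/mol from the computed -35.1 kcal/mol, inside the class's margin of 1.0 kcal/mol; of the two the class's rule lands nearer.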